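Start with the two partners as drawn. The chain partner, `C[C:1]#[N+:5][CH2-:4]`, has a methyl group on C1. C1 is bonded to N5, which bears the formal plus charge, and N5 is bonded to C4, a bare methylene end with the formal minus charge. The ring partner, `C1=COCC1`, is a five-membered ring holding one oxygen. Its labelled form is `C1C[CH:7]=[CH:9]O1`, and the double bond joins C7 and C9. C9 is bonded directly to the ring oxygen, while C7 is bonded to a ring methylene.

The chain partner offers two ends, C1 and C4, and the ring partner offers two ends, C7 and C9, so they can join in two ways. Each way forms two bonds. Path 2 is drawn as `C[C:1]#[N+:5][CH2-:4].C1C[CH:7]=[CH:9]O1>>C[C:1]1=[N:5][CH2:4][C@@H:7]2CCO[C@H:9]12`. Here C1-C9 forms, C4-C7 forms, C1-N5 drops to a double bond, and C9-C7 drops to a single bond. Its product is `C[C:1]1=[N:5][CH2:4][C@@H:7]2CCO[C@H:9]12`, with the oxygen-bearing carbon C9 attached to C1, the carbon that carries the methyl group. Path 1 is drawn as `C[C:1]#[N+:5][CH2-:4].C1C[CH:7]=[CH:9]O1>>C[C:1]1=[N:5][CH2:4][C@@H:9]2OCC[C@H:7]12`. Here C1-C7 forms, C4-C9 forms, C1-N5 drops to a double bond, and C7-C9 drops to a single bond. Its product is `C[C:1]1=[N:5][CH2:4][C@@H:9]2OCC[C@H:7]12`, with C9 attached to the old methylene end C4. Both products, as drawn, are two five-membered rings fused along a shared carbon-carbon bond. For anyone planning to make one of these bicycles, the difference between them is where the ring oxygen ends up relative to the methyl-bearing carbon.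

From these structures the forecaster reasoned that C4 would be the nucleophilic end of the dipole and that C1 would be its electrophilic end, which is probably mistaken, since in a simple nitrile ylide the nitrile carbon, here C1, is usually the more nucleophilic end. It reasoned that C7 would be the electron-rich end of the double bond and that C9 could carry positive charge with help from the ring oxygen. On those premises the forecaster argued that the empty orbital of the dipole at C1 should meet the filled orbital of the ring partner at C7, and that C4 should then bond to C9. On the same premises the forecaster thought that path 2 would pair electrophilic end with electrophilic end and would set the charges against each other. The forecaster expected that path 1 would have the lower barrier.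

The setting, unless another is named: electronic energy, ωB97M-V/def2-TZVP//B3LYP-D3(BJ)/def2-SVP, the gas phase, with a barrier measured from the separated molecules. The blind forecast that path 1 would have the lower barrier does not hold: the barrier in electronic energy above the separated molecules at ωB97M-V/def2-TZVP//B3LYP-D3(BJ)/def2-SVP in the gas phase on path 2, 8.6 kcal/mol, and that on path 1, 9.5 kcal/mol, are about the same.

Now walk each path up to its saddle point, where a chemist wants to see how the new bonds are shaping. The bond orders are of Wiberg's kind, in the IAO basis, at B3LYP-D3(BJ)/def2-SVP. Take path 2. C4-C7 at the transition state of path 2, 2.52 Å, is longer than C1-C9, 2.41 Å. How far has each of those bonds come? C1-C9 stands at 24% of its change in bond order at the transition state of path 2, and C4-C7 stands at 24% of its change in bond order. At the transition state of path 2, C1-C9 and C4-C7 are about equally far along.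

Now path 1. C1-C7 at the transition state of path 1, 2.43 Å, is shorter than C4-C9, 2.48 Å. In terms of bond order, C1-C7 stands at 24% of its change in bond order at the transition state of path 1, and C4-C9 stands at 25% of its change in bond order. At the transition state of path 1, C4-C9 and C1-C7 are about equally far along. Where do these saddle points lie on the way from partners to product? The transition state is early in both paths.

Back to the energies. The barrier in electronic energy above the separated molecules at ωB97M-V/def2-TZVP//B3LYP-D3(BJ)/def2-SVP in the gas phase of path 1 and that of path 2 lie 0.9 kcal/mol apart, which counts as about the same. Path 2 and path 1 lie too close to name a winner. What do the barriers look like from the geometry step itself? The barrier in electronic energy above the separated molecules at B3LYP-D3(BJ)/def2-SVP in the gas phase on path 2, 5.5 kcal/mol, and that on path 1, 6.1 kcal/mol, are about the same. And the two products, once formed? The reaction energy in electronic energy between the separate, relaxed molecules of the two sides at ωB97M-V/def2-TZVP//B3LYP-D3(BJ)/def2-SVP in the gas phase on path 2, -78.1 kcal/mol, and that on path 1, -78.8 kcal/mol, are about the same.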